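Student: Which bonds have to be made and broken in `CCC(=O)[C:10](/[CH:1]=[CH:4]\[CH:5]=[CH2:6])=[C:2]=[O:3]>>CCC(=O)[C:10]1=[CH:1][CH:4]=[CH:5][CH2:6][C:2]1=[O:3]`, and how high is the barrier of this step?

Tutor: The one bond to be made is C2-C6, between the central ketene carbon and the terminal carbon of the chain; every other change keeps its two atoms joined. The step drawn here, read from left to right, is a six-electron ring closure of a dienylketene to a cyclohexa-2,4-dienone.

Look at the reactant. Its ketene unit has C10 doubly bonded to C2, and C2 doubly bonded to O3. C10 bears two substituents. One is a propanoyl group, attached through its carbonyl carbon and drawn the same on both sides of the reaction. The other is the chain of C1, C4, C5 and C6. In that chain, C1-C4 and C5-C6 are drawn as double bonds, joined by the single bond C4-C5. The double bond C1-C4 is drawn cis, so C10 and C5 stand on the same side of it. C1, C4 and C5 each carry one hydrogen, and C6 is a methylene end with two hydrogens.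

Now take the changes one bond at a time. C2-C10 drops to a single bond. C1-C4 drops to a single bond, and C5-C6 drops to a single bond. C10-C1 rises to a double bond, and C4-C5 rises to a double bond.

The new bond C2-C6 closes a six-membered ring of C2, C10, C1, C4, C5 and C6. C2 is now a ring ketone carbon bearing O3, C6 is a ring methylene, and C10 is a ring carbon bearing the propanoyl group.

Barriers from the reactant at its lowest located minimum, in electronic energy, in the gas phase, on geometries optimised at B3LYP-D3(BJ)/def2-SVP. Between B3LYP-D3(BJ)/def2-SVP and ωB97M-V/def2-TZVP this step's barrier moves by +2.3 kcal/mol: from 10.8 kcal/mol to 13.1 kcal/mol. That move has a median of +2.7 kcal/mol in its class (66 steps computed alike) and runs from +2.2 kcal/mol to +3.2 kcal/mol in eight of ten: this step lies inside that span. What to allow for on a next step of this class computed alike: 0.5 kcal/mol around the barrier at B3LYP-D3(BJ)/def2-SVP with the class's median added, as in eight of ten or more of these steps. On this step itself 10.8 kcal/mol with the median added gives 13.5 kcal/mol, 0.4 kcal/mol from the 13.1 kcal/mol at ωB97M-V/def2-TZVP: within that allowance; taken as it is, the barrier at B3LYP-D3(BJ)/def2-SVP misses that at ωB97M-V/def2-TZVP by 2.3 kcal/mol; this step is one of the 66 steps counted.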